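The bonds to be made in `C/[C:2](c1cccc([N+](=O)[O-])c1)=[S+:9]\[O-:6].CC(=O)[C:1]#[CH:7]>>CC(=O)[C:1]1=[CH:7][O:6][S:9][C@@:2]1(C)c1cccc([N+](=O)[O-])c1` are C2-C1 and O6-C7, and the bonds to be reduced in order are C2-S9 and C1-C7. As drawn, from left to right, this step is a 1,3-dipolar cycloaddition of a sulfine (a thiocarbonyl oxide) to an alkyne.

The sulfine `C/[C:2](c1cccc([N+](=O)[O-])c1)=[S+:9]\[O-:6]` is built around C2, which carries a methyl group and a benzene ring and is double-bonded to S9. That ring bears a nitro group meta to C2. S9 carries the formal positive charge and is singly bonded to O6, which carries the formal negative charge. C2, S9 and O6 make up the chain of three atoms that enters the new ring. The alkyne `CC(=O)[C:1]#[CH:7]` is terminal: C7 carries a hydrogen, and C1 carries an acetyl group, joined through its carbonyl carbon. C1-C7 is the triple bond of this molecule.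

The ends of the chain meet the alkyne carbons in one orientation as drawn. C2 is joined to C1, the carbon with the acetyl group, and O6 is joined to C7, the carbon with the hydrogen. C2-S9 drops to a single bond, and C1-C7 stands as a double bond in the product. S9-O6 is drawn as a single bond on both sides of the arrow.

The product `CC(=O)[C:1]1=[CH:7][O:6][S:9][C@@:2]1(C)c1cccc([N+](=O)[O-])c1` has a new five-membered ring of C1, C7, O6, S9 and C2, and the formal charges on S9 and O6 are gone. C2 now bears the methyl group, the nitro-substituted benzene ring, S9 and C1, and it is drawn as a stereocentre of one configuration.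

Both barriers are electronic energies in the gas phase, counted from the separated molecules, on geometries from B3LYP-D3(BJ)/def2-SVP. This step's barrier reads 3.4 kcal/mol at B3LYP-D3(BJ)/def2-SVP and 12.8 kcal/mol at B3LYP-D3(BJ)/def2-TZVP, a move by +9.4 kcal/mol. The class's own record, 511 steps computed alike: a median move of +8.2 kcal/mol, eight of ten from +6.9 kcal/mol to +9.8 kcal/mol: this step lies inside that span. What to allow for on a next step of this class computed alike: 1.6 kcal/mol around the barrier at B3LYP-D3(BJ)/def2-SVP with the class's median added, as in eight of ten or more of these steps. Held against this step: the sum, 11.6 kcal/mol, lies 1.2 kcal/mol from the barrier at B3LYP-D3(BJ)/def2-TZVP, 12.8 kcal/mol: inside the allowance.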